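Start with what is drawn. One partner is `F[C:9](=[CH2:7])[CH:8]=[O:3]`, a four-atom chain running from the methylene carbon C7 through C9 and C8 to the aldehyde oxygen O3. C9 carries the fluorine, and C8 carries a hydrogen. The other partner is `C1CO[CH:5]=[CH:1]C1`, a six-membered ring that holds one oxygen. That ring oxygen is bonded directly to C5, and C5 is double-bonded to C1, whose other neighbour is a ring methylene group. The product is `F[C:9]1=[CH:8][O:3][C@@H:5]2OCCC[C@@H:1]2[CH2:7]1`. Two bonds form: C7-C1 is a new bond between carbons, and O3-C5 is a new bond between oxygen and carbon, so C5 ends up bonded to two oxygens. Inside the chain, C7-C9 drops to a single bond, C9-C8 rises to a double bond, and C8-O3 drops to a single bond. In the ring partner, C1-C5 drops to a single bond. The six reacting atoms form a ring at the transition state, and the arrangement treated is the exo one.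

What would one expect from these drawings alone? The forecaster reasoned that the ring oxygen pushes electron density onto C1, and it reasoned that C5 is left as the positive end. It pictured C7 as the electrophilic end of the chain and O3 as its electron-rich end. The forecaster expected charge to pass between the partners through the carbon-carbon contact, so that bond should be built first. The oxygen should close on C5 afterwards. The forecaster thought that the fluorine would sharpen this polarisation. It expected a single transition state with no intermediate, so that everything would happen in one stage. The forecaster judged that an activated chain with a good partner should give an easy barrier. It reasoned that the forming bonds should still be long at the top, and it concluded that the transition state would be early.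

Now to the computed path, walked from the reactant end. Two conventions are needed: what follows is electronic energy at B3LYP-D3(BJ)/def2-SVP in the gas phase wherever nothing else is named, with each barrier counted from the complex of the two partners, and by bond order is meant the Wiberg bond order in the IAO basis, by charge the IAO charge. The thing to watch on the climb is the pair of contacts between the partners: at 25% of the stretch of the path in which the bonds change the electronic energy at B3LYP-D3(BJ)/def2-SVP in the gas phase is 22.7 kcal/mol above the complex of the two partners, with C7-C1 at 2.20 Å (bond order 0.27), O3-C5 at 2.41 Å (0.11). At the top, the calculation gives a 25.9 kcal/mol barrier in electronic energy above the complex of the two partners at B3LYP-D3(BJ)/def2-SVP in the gas phase. A single-point energy on the same geometry gives a 30.6 kcal/mol barrier in electronic energy above the complex of the two partners at ωB97M-V/def2-TZVP//B3LYP-D3(BJ)/def2-SVP in the gas phase. On the height of the barrier, the blind forecast of 14.0 kcal/mol for the barrier in electronic energy above the complex of the two partners at B3LYP-D3(BJ)/def2-SVP in the gas phase was 11.9 kcal/mol too low. As to where the top lies, the blind forecast that the transition state would be early holds: judged by how far the bond changes have come, the transition state is early.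

Beyond the top, the atom to look at is C5 and its distance to O3: at 76% of the stretch of the path in which the bonds change the electronic energy at B3LYP-D3(BJ)/def2-SVP in the gas phase is 9.8 kcal/mol above the complex of the two partners, with C7-C1 at 1.58 Å (bond order 0.94), O3-C5 at 1.90 Å (0.58). For the sequence of the two new bonds, the blind forecast that C7-C1 would change before O3-C5 along the path holds: along the path O3-C5 lags behind C7-C1. The forecast that the path would run in one stage holds: along the path the bonds change in one stage.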